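`c1ccc2n(Cc3ccc(Cl)cc3)c(C(=O)[N:1]3[CH2:4][CH2:3][CH:2]([CH2:7][CH2:5]3)[C:6](=O)N3C[C@@H](c4ccccc4)CC3)cc2c1`

We have an indole whose ring nitrogen holds a para-chlorobenzyl arm, and whose neighbouring ring carbon holds a carbonyl that joins it to N1 of a piperidine. At C2, across the ring from N1, the carbonyl carbon C6 links the piperidine to the nitrogen of a pyrrolidine, and that pyrrolidine holds a phenyl ring on a beta carbon.

`c1ccc2n(Cc3ccc(Cl)cc3)c(C(=O)[N:1]3[CH2:4][CH2:3][CH:2]([CH2:7][CH2:5]3)[C:6](=O)N3C[C@@H](c4ccccc4)CC3)cc2c1`

The moving part is the piperidine ring itself, which we read round as C4-C3-C2-C7-C5-N1. No bond forms or breaks: this is a piperidine ring leaving its chair. The indole, the pyrrolidine and the phenyl rings all lie outside that ring. Both energies and geometries rest on OrbMol v2, which is a neural network potential.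

The forecaster began from cyclohexane and noted that the acyl group on N1 pulled that nitrogen toward a flat arrangement, which reduced the torsions around it and removed a gauche-type contact, leaving the ring slightly easier to distort. Both the climb to the half-chair-like region and the twist form were therefore shaded a little below the cyclohexane values. The carboxamide at C2 sat far from the acyl group and seemed free of any penalty from it at the start. Along the path the forecaster had it rotate little, and supposed the ring would choose a twist that kept it away from a bow position, at a minor cost. The pyrrolidine amide and the chlorobenzyl indole were taken as spectators, though in the gas phase the compact twist form might gain some dispersion contact between the amide arms and offset that cost. The amide dipoles, lying roughly across the ring, were also thought to shift a little in their favour. The barrier and the product energy were set accordingly, just under the cyclohexane picture.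

Now we run the path. In the chair, C6 on C2 is equatorial. The two minima are a chair and a boat-like form. At the transition state the total pucker of the ring comes to 0.55 Å; it is 0.56 Å in the chair and 0.73 Å in the boat-like form. The measure is gas-phase electronic energy, from the starting minimum. The ring makes a climb of 10.0 kcal/mol to the saddle point. The path began from a single initial conformer. For the barrier the forecast was 10.2 kcal/mol, 0.2 kcal/mol too high. The second minimum sits 3.4 kcal/mol above the first, and we write down a return barrier of 6.6 kcal/mol. The forecast of 5.0 kcal/mol for end minus start lay 1.6 kcal/mol too high. The potential was trained to match ωB97M-V with def2-TZVPD. In the chair the angle sum at N1 is about 355°, at the transition state 358°, in the boat-like form about 360°. This is the first leg of a ring inversion; the way on to the other chair was not computed.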